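The bonds to be made and broken can be read from the labelled reaction `C[C:6]1=[CH:9][CH2:8][CH:3]=[C:7](c2cccc(Cl)c2)[CH2:5]1>>C[c:6]1[cH:9][cH:8][cH:3][c:7](-c2cccc(Cl)c2)[cH:5]1.[H][H]`. One bond forms, H8-H5, and two break, H8-C8 and C5-H5. One molecule enters and two leave: nothing else takes part as drawn, and the second product is dihydrogen. The reactant is a cyclohexadiene whose ring runs C6, C9, C8, C3, C7, C5 and back to C6. Its double bonds are C9-C6 and C7-C3. C8 and C5 are the two methylene carbons, and each stands between the two double bonds. They sit opposite each other in the six-membered ring, with two ring atoms between them along either arc. The new bond therefore joins hydrogens from two carbons that share no neighbour in the ring. Each of these carbons gives up one hydrogen, H8 from C8 and H5 from C5, and keeps the other.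

The substituents make the two methylene carbons different. C6 carries the methyl group and C7 carries a phenyl ring with chlorine at a meta position. C5 thus lies between the two substituted carbons, and C8 lies between C9 and C3, each of which bears one hydrogen.

The electrons can be counted from the drawing. The two bonds that break hold four electrons. Two of these end up in the new H8-H5 bond, and the other two join the four pi electrons of the two double bonds, which gives the six of a benzene ring. C8-C9, C8-C3, C6-C5 and C5-C7 gain double-bond character, and C9-C6 and C7-C3 give up part of theirs. In the product, the methyl group and the chlorophenyl ring stand meta to each other on the new benzene ring.

How high is the barrier to this change? Energies are electronic, at B3LYP-D3(BJ)/def2-SVP; the barrier is counted from the minimum at the reactant end of the path; each number in a solvent rests on single points at the gas-phase geometries and is set against the gas phase; 0.5 kcal/mol or less counts as about the same. The calculated path from the cyclohexadiene to the two products has a barrier of 46.5 kcal/mol in the gas phase. Acetonitrile lowers the barrier by 0.3 kcal/mol in the conductor-like model and leaves it unchanged to the tenth of a kcal/mol in SMD: both count as about the same as in the gas phase. Toluene lowers the barrier by 0.2 kcal/mol in the conductor-like model and raises it by 0.1 kcal/mol in SMD: both count as about the same as in the gas phase. Acetonitrile and toluene leave the barrier about where the other does, 0.1 kcal/mol apart, both in the conductor-like model. By charge is meant the IAO charge. The named atoms are the ring carbons C5, C3, C6, C7, C8 and C9 of the cyclohexadiene together with H8 on C8 and H5 on C5, and the bonds that change at them are H8-H5, H8-C8, C5-H5, C8-C9, C8-C3, C6-C5, C5-C7, C9-C6 and C7-C3. The named atoms bear 0.35 e less charge, whatever its sign, at the transition state than at the reactant end of the path. Of every 100 steps computed alike whose named atoms bear over 0.10 e less charge, signs aside, at the transition state, acetonitrile in the conductor-like model lowers the barrier in 31, leaves it about the same in 35 and raises it in 34: this step is one of the 35 with about the same barrier; in SMD acetonitrile leaves this step's barrier about the same.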